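Which bonds have to be made and broken in `C[Si:2](C)(C)[C:3](c1ccc(F)cc1)=[O:5]>>C[Si:2](C)(C)[O:5][C:3]c1ccc(F)cc1`, and what stands at the reacting atoms?

Si2-O5 has to be made and Si2-C3 has to be broken. The step drawn here, read from left to right, is a 1,2-shift of silicon from carbon to oxygen in an acylsilane. There is one molecule on each side of the arrow, and the two are isomers. In the reactant, the carbonyl carbon C3 has three neighbours: Si2, O5 through a double bond, and a carbon of a phenyl ring. That ring carries a fluorine para to C3. Si2 bears three methyl groups and has C3 as its fourth neighbour. O5 is terminal, bonded to C3 alone. C3 and O5 are bonded on both sides of the arrow, and Si2 passes from one of these two atoms to the other. In the product, O5 bridges Si2 and C3. The C3-O5 double bond drops to a single bond. C3 is left with two neighbours, O5 and the ring carbon, and no formal charge, and the product is a siloxycarbene.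

Nothing was optimised in a solvent model: the gas-phase geometries are kept, and the energy in such a model is computed on them as they are; one level serves throughout, B3LYP-D3(BJ)/def2-SVP, and the energies are electronic; barriers are heights above the reactant at its lowest located minimum. The barrier of this step is 34.9 kcal/mol in the gas phase, 35.9 kcal/mol in a conductor-like polarizable continuum model of toluene: the change of medium shifts the barrier by +1.0 kcal/mol. Across the 105 steps counted in this class, the median of the shifts is +0.5 kcal/mol, and +0.1 kcal/mol to +0.9 kcal/mol is the span of eight in ten; this step is one of the counted; it lies above that span. As for a further step of this class, the estimate of the barrier in the conductor-like model of toluene is the value in the gas phase plus 0.5 kcal/mol, the margin being 0.4 kcal/mol (so far does the span reach from its median); such a margin leaves the continuum model's own error aside; with 0.4 kcal/mol of margin on 0.5 kcal/mol, eight cases of ten share the sign of the shift, while its size runs from +0.1 kcal/mol to +0.9 kcal/mol. This step's barrier by the rule is 34.9 kcal/mol plus 0.5 kcal/mol, which is 35.4 kcal/mol, while the conductor-like model of toluene gives 35.9 kcal/mol; the gap, 0.5 kcal/mol, lies outside the margin; with nothing added the gap would be 1.0 kcal/mol.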